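The question is what each molecule in this step is and which bonds change between which labelled atoms. The step is `O=[C:1]1[C@@H:11]2[CH:4]=[CH:7][C@:10](c3ccccc3)([O:2]1)[CH:8]=[C:5]2Cl>>O=[C:1]=[O:2].Cl[c:5]1[cH:11][cH:4][cH:7][c:10](-c2ccccc2)[cH:8]1`, and beside its reacting atoms stand a phenyl group on C10, a chlorine on C5 and a carbonyl oxygen on C1. As drawn, from left to right, this step is a retro-Diels-Alder loss of carbon dioxide from the bicyclic adduct of a 2-pyrone and an alkyne.

The reactant is a bicycle with two bridgehead carbons, C10 and C11, joined by three bridges of two atoms each: C4 and C7, C5 and C8, C1 and O2. Any two bridges share a ring of six atoms. The bridge of C1 and O2 is a lactone, with C1 bonded to C11 and O2 bonded to C10. C11 bears one hydrogen, and C10 bears the phenyl group. C4 and C7 are joined by a double bond, as are C5 and C8, and C5 stands next to C11.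

Two bonds break, C11-C1 and C10-O2, and no new sigma bond forms as drawn. C1 and O2 leave as carbon dioxide, in which O2-C1 rises to a double bond. The carbons C4, C5, C7, C8, C10 and C11 make up the benzene ring of the other product. C11-C4, C11-C5, C7-C10 and C10-C8 gain double-bond character, and C4-C7 and C5-C8, drawn double in the reactant, become bonds of that ring. In the ring, C8 lies between the chlorine-bearing C5 and the phenyl-bearing C10.

Every barrier is taken from the reactant at its lowest located minimum; one level serves throughout, B3LYP-D3(BJ)/def2-SVP, and the energies are electronic; nothing was optimised in a solvent model: the gas-phase geometries are kept, and the energy in such a model is computed on them as they are. In the gas phase this step's barrier is 10.7 kcal/mol; in a conductor-like polarizable continuum model of acetonitrile it is 8.2 kcal/mol: a change of -2.5 kcal/mol. Across the 367 steps counted in this class, the same change of medium shifts the barrier by -1.0 kcal/mol in the median, and by -1.8 kcal/mol to -0.2 kcal/mol in eight of ten; this step, itself counted, lies below that span. Where a further step of this class comes in, to get the barrier in the conductor-like model of acetonitrile, take 1.0 kcal/mol off the one in the gas phase; the margin on that is 0.8 kcal/mol (so far does the span reach from its median); what the margin covers is the shift's spread among the counted steps, not a model's error; at 0.8 kcal/mol the margin is over half of the median's 1.0 kcal/mol: the rule says which way the barrier shifts rather than how far. This step's barrier by the rule is 10.7 kcal/mol less 1.0 kcal/mol, which is 9.7 kcal/mol; in the conductor-like model of acetonitrile the calculation finds 8.2 kcal/mol, and that leaves 1.5 kcal/mol, outside the margin; the barrier in the gas phase, left as it is, lies 2.5 kcal/mol from the value computed in the conductor-like model of acetonitrile.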